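`CO[C-:5]([CH:3]=[CH2:6])[N+:2]#[C:7]C>>CO[C:5]1=[CH:3][CH2:6][C:7](C)=[N:2]1`

`COC(=O)c1ccc([C-:5]([CH:3]=[CH2:6])[N+:2]#[C:7]C)cc1>>COC(=O)c1ccc([C:5]2=[CH:3][CH2:6][C:7](C)=[N:2]2)cc1`

As drawn, from left to right, either reaction is a 1,5-electrocyclisation of a C-vinyl nitrile ylide.

The single change between the two structures is the group on C5: the methoxy member has a methoxy group there, bonded through its oxygen, and the 4-(methoxycarbonyl)phenyl member has a benzene ring, bonded through one ring carbon and carrying a methyl ester on the ring carbon opposite. The rest of the reactant is the same in both. C5 bears a formal negative charge and a vinyl group made of C3 and C6, with C6 as its methylene end. C5 is also bonded to N2, which bears a formal positive charge and is triply bonded to C7, and C7 carries a methyl group. In both reactions the chain C6, C3, C5, N2, C7 closes: C7-C6 forms, and no bond breaks as drawn. C5-C3 rises to a double bond, and C3-C6 drops to a single bond. The link between N2 and C7 is drawn triple in the reactants and double in the products. The varied group stands on C5, which is neither end of the new bond: C5 is bonded to C3 and N2, and these two are bonded to C6 and C7, so C5 is one atom removed from each end. Each product holds a five-membered ring of four carbon atoms and one nitrogen atom. The ring runs N2, C5, C3, C6, C7, with the methyl group on C7 and the varied group on C5.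

The level B3LYP-D3(BJ)/def2-SVP and the gas phase hold for every barrier here; both members' barriers are counted from the reactant at its lowest located minimum; no structure is optimised anew for the other kind of energy: geometries and harmonic frequencies are those of B3LYP-D3(BJ)/def2-SVP; a gap is called only where it is larger than 1.0 kcal/mol; 298.15 K and 1 atm, ideal gas, are the conditions of the free energies. In electronic energy one finds a barrier of 10.1 kcal/mol for the methoxy member and of 11.6 kcal/mol for the 4-(methoxycarbonyl)phenyl member; the gap is 1.5 kcal/mol, and the lower barrier is the methoxy member's. The methoxy member's barrier stands at 11.1 kcal/mol and the 4-(methoxycarbonyl)phenyl member's at 12.7 kcal/mol in free energy: the two lie 1.6 kcal/mol apart, and the methoxy member has the lower barrier. Going from electronic energy to free energy, the barrier of the methoxy member moves by +1.0 kcal/mol, that of the 4-(methoxycarbonyl)phenyl member by +1.1 kcal/mol; with its sign, as the 4-(methoxycarbonyl)phenyl member's barrier less the methoxy member's, the gap reads +1.5 kcal/mol and then +1.6 kcal/mol: a move of 0.1 kcal/mol. Across 112 counted pairs of 98 reactions in this class, the sizes of the moves have these medians: 0.8 kcal/mol for a barrier, 0.4 kcal/mol for a gap; for eight of ten gaps the move is 1.1 kcal/mol or less; the order that is called in electronic energy, in 57 pairs, stands in free energy in 43, is turned round in 1 and is too close to call in 13; this pair is among those counted. If a further pair of this class is in question, what the gap is in electronic energy serves as the estimate in free energy, and 1.1 kcal/mol is what eight of ten keep within; against a gap's 0.4 kcal/mol, a barrier's own median move is 0.8 kcal/mol: twice as much or more; these numbers are on the change of the kind of energy alone, not on how true the harmonic treatment is. This pair's own move of the gap, 0.1 kcal/mol, lies within the 1.1 kcal/mol of eight in ten; the order of the two holds, with the methoxy member the lower in electronic energy as in free energy.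

How often such an estimate holds was counted on some computed cases of the class; for further cases it may hold less often.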